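On the reactant side we have two molecules: a furan, a ring of five atoms with a methoxy group on one carbon, and a nitroso compound, a methyl group on a nitrogen-oxygen double bond. Here is the whole change as drawn: `CO[c:7]1[cH:4][cH:3]o[cH:2]1.C[N:9]=[O:6]>>CO[C:7]1=[CH:4][C@H:3]2O[C@@H:2]1[O:6][N:9]2C`. Two bonds form, C3-N9 and C2-O6, and a bicyclic product results. Where the path begins, the two partners lie side by side in one complex.

The Wiberg bond orders (IAO basis, at B3LYP-D3(BJ)/def2-SVP) of the bonds that change, each at the reactant end of the path, at the transition state and at the product end: C3-N9 0.00, 0.69, 0.93; C2-O6 0.00, 0.38, 0.92; C4-C7 1.21, 1.47, 1.73; C3-C4 1.63, 1.12, 1.00; C7-C2 1.55, 1.23, 0.95; N9-O6 1.92, 1.30, 0.94.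

C3 is the ring carbon next to the furan oxygen on the side away from the methoxy group, and N9 carries the methyl group; C2 is the other carbon next to the furan oxygen, adjacent to the methoxy-bearing C7, and O6 is the nitroso oxygen. For these two new bonds the calculation finds that among the bonds that form or break the one furthest along at the transition state is C3-N9, which forms, at 74% of its change in bond order; the one least far along is C2-O6, which forms, at 42%.

Again reactant end, transition state, product end of the path: the labelled atoms' IAO charges, at B3LYP-D3(BJ)/def2-SVP, in e: C3 0.02, 0.14, 0.17; C4 -0.24, -0.24, -0.27; C7 0.15, 0.17, 0.17; C2 -0.08, 0.09, 0.23; N9 0.09, -0.01, -0.10; O6 -0.24, -0.39, -0.34.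

O6 is the terminal atom of the nitroso group, bonded only to N9 at the start. At that oxygen, on the way to the transition state O6 has become more negative by 0.15 e: the largest such shift among the labelled atoms. C2 sits between the ring oxygen and C7, and it is the carbon to which O6 becomes attached. In the computed charges, among the labelled atoms C2 has become more positive by 0.17 e on the way to the transition state, more than any other. Of the whole shift in charge on the labelled atoms the larger part lies before the transition state. The Wiberg orders of an atom's own changing bonds, summed at the reactant end of the path, then at the transition state, then at the product end: O6 (C2-O6 and N9-O6): 1.92, 1.68, 1.86, with its lowest value at the transition state; C2 (C2-O6 and C7-C2): 1.55, 1.61, 1.87, with a value at the transition state that is neither its lowest nor its highest by as much as 0.10.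

The reacting atoms form a ring of six atoms at the endo transition state, and reaching it from furan and nitroso compound costs, as computed, an 18.9 kcal/mol barrier in electronic energy above the separated molecules at ωB97M-V/def2-TZVP//B3LYP-D3(BJ)/def2-SVP in the gas phase.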